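Exam question: in the step `C[Si](C)(C)[c:8]1[cH:5][cH:7]oc(=O)[cH:3]1.FC(F)[C:4]#[CH:6]>>C[Si](C)(C)[C:8]1=[CH:5][C@H:7]2OC(=O)[C@@H:3]1[CH:6]=[C:4]2C(F)F`, which bonds have to be made and broken, between which labelled atoms, and what stands at those atoms on each side?

The step drawn here, read from left to right, is a Diels-Alder reaction of a 2-pyrone with an alkyne.

Two new bonds have to be made: C3-C6 forms and C7-C4 forms, each as a single bond. The drawing marks no bond as broken, and the change in the existing bonds lies in their multiplicity. Written with alternating bonds, the pyrone ring has its double bonds at C3-C8 and C5-C7, and each of them drops to a single bond. The C6-C4 triple bond of the alkyne drops to a double bond, and C8-C5 rises to a double bond.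

The molecule on the left is a six-membered ring of five carbons and one oxygen, with a carbonyl group on a carbon next to that oxygen. C7 is the ring carbon bonded to the ring oxygen and carries a hydrogen. C3 carries a hydrogen and stands between the carbonyl carbon and C8, which bears the trimethylsilyl group. The partner is a terminal alkyne: C6, the end that bonds to C3, carries a hydrogen, and C4, the end that bonds to C7, carries the difluoromethyl group.

The single molecule on the right is bicyclic. C3 and C7 are its bridgeheads, each bonded to four atoms, and three two-atom bridges join them: C8 with C5, C6 with C4, and the carbonyl carbon with the ring oxygen.

The two levels differ in how the energy is computed, not in the structures: the geometries are those of B3LYP-D3(BJ)/def2-SVP; by reaction energy is meant the difference between the separate, relaxed molecules of the two sides; the energies are electronic, in the gas phase.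

For this step the calculation gives a reaction energy of -45.7 kcal/mol at B3LYP-D3(BJ)/def2-SVP and of -38.4 kcal/mol at B3LYP-D3(BJ)/def2-TZVP, a shift of +7.3 kcal/mol.

Within the class, over 389 counted steps, the median shift is +7.0 kcal/mol, with eight of ten between +6.3 kcal/mol and +8.0 kcal/mol; this step is among those counted and lies inside that span.

Given a further step of the class, its reaction energy at B3LYP-D3(BJ)/def2-SVP plus 7.0 kcal/mol stands for the one at B3LYP-D3(BJ)/def2-TZVP, give or take 1.0 kcal/mol, as far as that span reaches from the median; such a margin covers the move from one level to the other and says nothing of the error left at the second.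

On this step: -45.7 kcal/mol plus 7.0 kcal/mol gives -38.7 kcal/mol, where B3LYP-D3(BJ)/def2-TZVP gives -38.4 kcal/mol, 0.3 kcal/mol away, inside the margin. On the same geometries the more reliable ωB97M-V/def2-TZVP gives this step a reaction energy of -47.1 kcal/mol.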